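`C[C@@H:4]([OH:6])[C@@H:9](O)[CH:1]=O`

Four atoms form the ring in which the bonds change at the saddle point: C1, C9, C4 and O6. In the reactant `C[C@@H:4]([OH:6])[C@@H:9](O)[CH:1]=O` these atoms are joined as a chain. The aldehyde carbon C1 is attached to C9, which bears a hydroxyl group; C9 is attached to C4, which bears a methyl group and the hydroxyl oxygen O6. The products are the enol `C/[CH:4]=[CH:9]/O` and formic acid `O=[CH:1][OH:6]`, and setting them beside the reactant identifies every change. The oxygen O6 keeps its hydrogen and ends up on the aldehyde carbon, so O6-C1 forms. The formyl carbon leaves the chain, so C9-C1 breaks. The hydroxyl group departs from its original carbon, so C4-O6 breaks. The two carbons left behind are drawn with a double bond between them in the enol, so C4-C9 rises to a double bond. The whole fragmentation is written as `C[C@@H:4]([OH:6])[C@@H:9](O)[CH:1]=O>>C/[CH:4]=[CH:9]/O.O=[CH:1][OH:6]`.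

The saddle point and the minima on both sides of it were optimised at B3LYP-D3(BJ)/def2-SVP in the gas phase; every other level enters as a single point on those geometries. Two questions are open. How high is the barrier of this four-membered exchange at the level of the geometries? What do the two other levels give for the same structures?

A convention comes before any energy: energies are given in electronic energy at B3LYP-D3(BJ)/def2-SVP in the gas phase, unless something else is named, and a barrier is counted from the minimum at the reactant end of the path. For the climb to the saddle point, on the geometries optimised at B3LYP-D3(BJ)/def2-SVP, the saddle point's and those of the minima on both sides, the barrier in electronic energy above the minimum at the reactant end of the path in the gas phase comes to 54.6 kcal/mol at B3LYP-D3(BJ)/def2-SVP, 60.0 kcal/mol at M06-2X/def2-TZVP and 57.6 kcal/mol at ωB97M-V/def2-TZVP.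

The reaction energies are treated separately. The geometry's own level yields a reaction energy of -9.0 kcal/mol in electronic energy between the minima at the two ends of the path at B3LYP-D3(BJ)/def2-SVP in the gas phase. The first single-point level returns a reaction energy of -3.3 kcal/mol in electronic energy between the minima at the two ends of the path at M06-2X/def2-TZVP//B3LYP-D3(BJ)/def2-SVP in the gas phase. The second single-point level returns a reaction energy of -3.6 kcal/mol in electronic energy between the minima at the two ends of the path at ωB97M-V/def2-TZVP//B3LYP-D3(BJ)/def2-SVP in the gas phase.

There remain the shifts of the barrier against the geometry's own level, taken in the same order. For the one level, set against B3LYP-D3(BJ)/def2-SVP, M06-2X/def2-TZVP//B3LYP-D3(BJ)/def2-SVP raises the barrier, counted from the minimum at the reactant end of the path, by 5.4 kcal/mol, both in electronic energy in the gas phase. For the other, set against B3LYP-D3(BJ)/def2-SVP, ωB97M-V/def2-TZVP//B3LYP-D3(BJ)/def2-SVP raises the barrier, counted from the minimum at the reactant end of the path, by 3.0 kcal/mol, both in electronic energy in the gas phase.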